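Question: for the cycloaddition `CO/[CH:4]=[CH:8]/[CH:7]=[CH:5]/C.N#C[CH:1]=[CH2:6]>>CO[C@@H:4]1[CH:8]=[CH:7][C@H:5](C)[CH2:6][C@@H:1]1C#N`, how high is the barrier at the level of the geometries, and what do the other levels give on those same geometries?

Answer. Two bonds have to be made: C5-C6 forms and C4-C1 forms. No bond is broken outright. In the diene `CO/[CH:4]=[CH:8]/[CH:7]=[CH:5]/C`, C5-C7 drops to a single bond and C8-C4 drops to a single bond, while C7-C8 rises to a double bond. In the alkene `N#C[CH:1]=[CH2:6]`, C6-C1 drops to a single bond. C4 carries the methoxy group, C5 the methyl group and C1 the cyano group, so the product `CO[C@@H:4]1[CH:8]=[CH:7][C@H:5](C)[CH2:6][C@@H:1]1C#N` is a cyclohexene in which the carbon with the methoxy group stands next to the carbon with the cyano group. At the saddle point the reacting atoms C1, C4, C8, C7, C5 and C6 form a ring of six atoms, and the approach is endo.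

The saddle point and the minima on both sides were optimised at B3LYP-D3(BJ)/def2-SVP in the gas phase; every other level is a single point on those geometries. As a convention, what follows is electronic energy at B3LYP-D3(BJ)/def2-SVP in the gas phase wherever nothing else is named, with each barrier counted from the separated molecules. How high is the climb at the geometries' own level? The optimised structures yield a 10.3 kcal/mol barrier in electronic energy above the separated molecules at B3LYP-D3(BJ)/def2-SVP in the gas phase. What does the step release? Its companion is a reaction energy in electronic energy between the separate, relaxed molecules of the two sides at B3LYP-D3(BJ)/def2-SVP in the gas phase that comes to -37.7 kcal/mol.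

What remains once the dispersion term is taken away and the basis set is kept? On those geometries the result is a 20.3 kcal/mol barrier in electronic energy above the separated molecules at B3LYP/def2-SVP//B3LYP-D3(BJ)/def2-SVP in the gas phase, next to a reaction energy in electronic energy between the separate, relaxed molecules of the two sides at B3LYP/def2-SVP//B3LYP-D3(BJ)/def2-SVP in the gas phase that comes to -29.2 kcal/mol. Seen from the other side, at B3LYP-D3(BJ)/def2-SVP, in electronic energy, the D3(BJ) dispersion term lowers the barrier, counted from the separated molecules, by 10.0 kcal/mol.

Which number comes with the other basis set in the list, again with no dispersion term? Here the calculation finds a 20.0 kcal/mol barrier in electronic energy above the separated molecules at B3LYP/6-31G(d)//B3LYP-D3(BJ)/def2-SVP in the gas phase, beside a reaction energy in electronic energy between the separate, relaxed molecules of the two sides at B3LYP/6-31G(d)//B3LYP-D3(BJ)/def2-SVP in the gas phase that comes to -29.5 kcal/mol. Against the geometries' own level, in electronic energy in the gas phase, the change from B3LYP-D3(BJ)/def2-SVP to B3LYP/6-31G(d)//B3LYP-D3(BJ)/def2-SVP raises the barrier, counted from the separated molecules, by 9.7 kcal/mol.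

Two levels with a dispersion term of their own are left. One of them leads to a 13.7 kcal/mol barrier in electronic energy above the separated molecules at ωB97X-D/def2-SVP//B3LYP-D3(BJ)/def2-SVP in the gas phase, along with a reaction energy in electronic energy between the separate, relaxed molecules of the two sides at ωB97X-D/def2-SVP//B3LYP-D3(BJ)/def2-SVP in the gas phase that comes to -45.4 kcal/mol. As for its shift, in electronic energy in the gas phase, the change from B3LYP-D3(BJ)/def2-SVP to ωB97X-D/def2-SVP//B3LYP-D3(BJ)/def2-SVP raises the barrier, counted from the separated molecules, by 3.4 kcal/mol.

The remaining level comes to a 10.8 kcal/mol barrier in electronic energy above the separated molecules at PBE0-D3(BJ)/def2-TZVP//B3LYP-D3(BJ)/def2-SVP in the gas phase, paired with a reaction energy in electronic energy between the separate, relaxed molecules of the two sides at PBE0-D3(BJ)/def2-TZVP//B3LYP-D3(BJ)/def2-SVP in the gas phase that comes to -41.9 kcal/mol. For this level, in electronic energy in the gas phase, the change from B3LYP-D3(BJ)/def2-SVP to PBE0-D3(BJ)/def2-TZVP//B3LYP-D3(BJ)/def2-SVP moves the barrier, counted from the separated molecules, by 0.6 kcal/mol, which counts as about the same.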